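`c1csc([C:1]#[N+:5][O-:2])c1.CS[C:9](C)=[CH2:8]`

The bonds you have to make are C1-C8 and O2-C9, and you can read them straight off the drawing: `c1csc([C:1]#[N+:5][O-:2])c1.CS[C:9](C)=[CH2:8]>>CS[C@@:9]1(C)[O:2][N:5]=[C:1](c2cccs2)[CH2:8]1`. Now look at what else differs between the two sides. C8-C9 drops to a single bond. C1-N5 is drawn triple on the left and double on the right. What is the new ring? Walk round it: O2, N5, C1, C8, C9, so the product holds a ring of five atoms, with the thiophene ring on C1 and two groups on C9, a methyl group and a sulfur-bound methyl group.

The step drawn here, read from left to right, is a 1,3-dipolar cycloaddition of a nitrile oxide to an alkene.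

What do you want to know about it? How high is the saddle point between these two sides? And when someone hands you "the barrier" of this step, which number do you have in your hand? Let us fix a convention. What follows is electronic energy at ωB97M-V/def2-TZVP on geometries from B3LYP-D3(BJ)/def2-SVP in the gas phase, with each barrier counted from the separated molecules, wherever nothing else is named. On that convention, the step carries a barrier of 11.2 kcal/mol in electronic energy above the separated molecules at ωB97M-V/def2-TZVP//B3LYP-D3(BJ)/def2-SVP in the gas phase.

Now walk through the kinds of energy, one at a time. Bring in zero-point energy and you have a barrier of 11.8 kcal/mol in electronic energy with zero-point energy above the separated molecules at ωB97M-V/def2-TZVP//B3LYP-D3(BJ)/def2-SVP in the gas phase. Going from electronic energy to electronic energy with zero-point energy at B3LYP-D3(BJ)/def2-SVP in the gas phase moves the barrier, counted from the separated molecules, by 0.6 kcal/mol: the two values count as about the same.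

The enthalpy of activation is the difference in enthalpy between the saddle point and the separated reactants. What does it come to here? You get a barrier of 11.6 kcal/mol in enthalpy above the separated molecules at ωB97M-V/def2-TZVP//B3LYP-D3(BJ)/def2-SVP in the gas phase.

And free energy? The same saddle point stands at a barrier of 24.2 kcal/mol in free energy (harmonic, 1 atm) above the separated molecules at ωB97M-V/def2-TZVP//B3LYP-D3(BJ)/def2-SVP in the gas phase. Handle the low modes differently and you arrive at a barrier of 25.1 kcal/mol in free energy (low modes after Grimme, 1 atm) above the separated molecules at ωB97M-V/def2-TZVP//B3LYP-D3(BJ)/def2-SVP in the gas phase. Swap the standard state, and the harmonic treatment gives a barrier of 22.3 kcal/mol in free energy (harmonic, 1 M) above the separated molecules at ωB97M-V/def2-TZVP//B3LYP-D3(BJ)/def2-SVP in the gas phase. The low-mode treatment then gives a barrier of 23.2 kcal/mol in free energy (low modes after Grimme, 1 M) above the separated molecules at ωB97M-V/def2-TZVP//B3LYP-D3(BJ)/def2-SVP in the gas phase.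

Next, keep the geometries and change the level. In the calculation, one set of structures, the saddle point and the minima on both sides as optimised at B3LYP-D3(BJ)/def2-SVP, gives a barrier in electronic energy above the separated molecules in the gas phase of 5.8 kcal/mol at B3LYP-D3(BJ)/def2-SVP, 11.1 kcal/mol at M06-2X/6-311+G(d,p), 9.8 kcal/mol at M06-2X/6-31G(d), 11.3 kcal/mol at ωB97X-D/6-311+G(d,p) and 11.2 kcal/mol at ωB97M-V/def2-TZVP. Now take each level against the one that made the geometries. From B3LYP-D3(BJ)/def2-SVP to M06-2X/6-31G(d)//B3LYP-D3(BJ)/def2-SVP the barrier, counted from the separated molecules, rises by 4.0 kcal/mol; both barriers are in electronic energy in the gas phase. From B3LYP-D3(BJ)/def2-SVP to M06-2X/6-311+G(d,p)//B3LYP-D3(BJ)/def2-SVP the barrier, counted from the separated molecules, rises by 5.3 kcal/mol; both barriers are in electronic energy in the gas phase. From B3LYP-D3(BJ)/def2-SVP to ωB97X-D/6-311+G(d,p)//B3LYP-D3(BJ)/def2-SVP the barrier, counted from the separated molecules, rises by 5.5 kcal/mol; both barriers are in electronic energy in the gas phase.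

What happens when you surround the molecules with a continuum? Going from the gas phase to a conductor-like polarizable continuum model of acetonitrile at B3LYP-D3(BJ)/def2-SVP, in electronic energy, raises the barrier, counted from the separated molecules, by 1.8 kcal/mol. Going from the gas phase to the SMD (solvation model based on density) continuum model of acetonitrile at B3LYP-D3(BJ)/def2-SVP, in electronic energy, raises the barrier, counted from the separated molecules, by 1.5 kcal/mol. Going from the gas phase to a conductor-like polarizable continuum model of toluene at B3LYP-D3(BJ)/def2-SVP, in electronic energy, moves the barrier, counted from the separated molecules, by 1.0 kcal/mol: the two values count as about the same. Going from the gas phase to the SMD (solvation model based on density) continuum model of toluene at B3LYP-D3(BJ)/def2-SVP, in electronic energy, raises the barrier, counted from the separated molecules, by 1.5 kcal/mol.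

Where does the step lead? The path shows a reaction energy of -37.3 kcal/mol in electronic energy between the minima at the two ends of the path at B3LYP-D3(BJ)/def2-SVP in the gas phase. It also has a reaction energy of -47.5 kcal/mol in electronic energy between the minima at the two ends of the path at ωB97M-V/def2-TZVP//B3LYP-D3(BJ)/def2-SVP in the gas phase.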